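The question: which bonds change in the step `C/[N:1]=[N+:3](\C)[N-:8]c1ccc(F)cc1.[CH:4]#[CH:2]>>C[N:1]1[N:3](C)[N:8](c2ccc(F)cc2)[CH:2]=[CH:4]1`, and what barrier does the calculation give it?

At the saddle point, the reacting atoms N1, N3, N8, C2 and C4 form a ring of five atoms. The step drawn here, read from left to right, is a 1,3-dipolar cycloaddition of an azimine to an alkyne.

The azimine `C/[N:1]=[N+:3](\C)[N-:8]c1ccc(F)cc1` is an open chain of three nitrogen atoms, joined in the sequence N1, N3, N8. N1, at one end of the chain, carries a methyl group and is joined to N3 by a double bond. N3, the middle atom, carries the second methyl group and the formal positive charge, and a single bond joins it to N8. N8, at the other end of the chain, carries the formal negative charge and a para-fluorophenyl ring. The alkyne `[CH:4]#[CH:2]` has two carbon atoms, C4 and C2, joined by a triple bond, and each of them carries one hydrogen atom and nothing else.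

Both ends of the nitrogen chain take part in the step, and each of them meets one alkyne carbon. N1-C4 forms, and N8-C2 forms in the same step. N1-N3 drops to a single bond. C4-C2 goes from a triple bond to a double bond.

The product `C[N:1]1[CH:4]=[CH:2][N:8](c2ccc(F)cc2)[N:3]1C` is a neutral ring of five atoms, three nitrogens and two carbons, in which N1-C4 and N8-C2 are the new bonds. N1, N3 and N8 now each bear three single bonds and no formal charge. C4 and C2 each bear one nitrogen, one hydrogen and the double bond between them.

Counted from the separated molecules; in this class two molecules meet at the saddle point; all at B3LYP-D3(BJ)/def2-SVP in the gas phase, the geometries and harmonic frequencies too. The energy that vibrations keep at absolute zero, the zero-point energy, differs between starting point and saddle point: that difference is added. 13.2 kcal/mol in electronic energy, 14.1 kcal/mol with zero-point energy: a correction of +0.9 kcal/mol. Four in five of 338 counted reactions of the class show a correction from +0.7 kcal/mol to +1.3 kcal/mol, median +1.0 kcal/mol. A margin of 0.3 kcal/mol around the electronic barrier plus 1.0 kcal/mol took in at least four in five of these reactions: keep it for a further reaction. Here: 14.2 kcal/mol by the sum, 14.1 kcal/mol by the calculation: 0.1 kcal/mol apart, inside the margin.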